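`C/C=C/[S:3]C.C[C:9](=[O:6])[O:2][OH:4]`

What has to happen to S3-O4, H4-O6, O4-H4 and O4-O2 in `C/C=C/[S:3]C.C[C:9](=[O:6])[O:2][OH:4]>>C/C=C/[S@:3](C)=[O:4].C[C:9]([OH:6])=[O:2]`, and how high is the barrier of this step?

The step drawn here, read from left to right, is an oxidation of a sulfide or thiophene at sulfur by a peracid.

S3-O4 and H4-O6 are the two bonds that form; O4-H4 and O4-O2 are the two that break. Let us read the two molecules one at a time, and you will see where each of those bonds lies.

The sulfide is `C/C=C/[S:3]C`. Its S3 carries two carbon groups: a methyl group and a propenyl group, whose carbon-carbon double bond is drawn trans. That double bond stands unchanged on both sides of the arrow, and none of its atoms is labelled. S3 has no bond to oxygen yet.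

The peracid is `C[C:9](=[O:6])[O:2][OH:4]`. Start at its methyl group: it is attached to C9, and C9 has a double bond to O6 and a single bond to O2. O2 is joined to O4 by the peroxide bond, and O4 carries H4. So the reacting atoms of this molecule run in a chain: O6, C9, O2, O4, H4.

Now the changes. O4-O2 breaks and S3-O4 forms, so O4 leaves the peracid and ends on sulfur. O4-H4 breaks and H4-O6 forms, so H4 passes from O4 to O6. In the same step O2-C9 rises to a double bond, and C9-O6 drops to a single bond.

What is new on the right: in `C/C=C/[S@:3](C)=[O:4]` S3 now bears O4, drawn with a double bond, beside its methyl and propenyl groups, and the sulfur is drawn with a defined configuration; in `C[C:9]([OH:6])=[O:2]`, which is acetic acid, C9 bears O2 as its double-bonded oxygen, and O6 carries the former H4.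

On geometries from B3LYP-D3(BJ)/def2-SVP throughout: electronic energies in the gas phase, with barriers from the separated molecules.

At B3LYP-D3(BJ)/def2-SVP this step's barrier is 7.7 kcal/mol, at B3LYP-D3(BJ)/def2-TZVP 6.0 kcal/mol: a move by -1.7 kcal/mol.

Of its class 68 steps are computed alike: for them that move has a median of +0.6 kcal/mol, and eight of ten lie between -0.5 kcal/mol and +2.1 kcal/mol: this step lies under the lower end of that span.

In eight of ten or more of these steps the class's median, added to the barrier at B3LYP-D3(BJ)/def2-SVP, gave the barrier at B3LYP-D3(BJ)/def2-TZVP to within 1.5 kcal/mol: on a next step of the class computed alike allow for that much.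

This step's own sum, 8.3 kcal/mol, misses its barrier at B3LYP-D3(BJ)/def2-TZVP by 2.3 kcal/mol: more than the allowance; taken as it is, the barrier at B3LYP-D3(BJ)/def2-SVP misses that at B3LYP-D3(BJ)/def2-TZVP by 1.7 kcal/mol; this step is one of the 68 steps counted.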